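`COC(=O)[C@@H:9]([CH3:5])[O:8][CH:7]=[O:2]>>COC(=O)[CH:9]=[CH2:5].[O:8]=[CH:7][OH:2]`

`CCC[C@H:9]([CH3:5])[O:8][CH:7]=[O:2]>>CCC[CH:9]=[CH2:5].[O:8]=[CH:7][OH:2]`

As drawn, from left to right, either reaction is an ester pyrolysis (syn elimination of an acid from a carboxylic or carbonic ester).

The single change between the two structures lies on C9: the 1-(methoxycarbonyl)ethyl member carries a methoxycarbonyl group there, the 2-pentyl member a propyl group. Each molecule is a formate ester of a secondary alcohol. C9 bears one hydrogen, the methyl carbon C5 and the ester oxygen O8; O8 is joined to the formyl carbon C7, whose carbonyl oxygen is O2. The changed group sits directly on C9, an atom that loses its bond to O8. In both reactions the H5-O2 bond forms, while the H5-C5 and C9-O8 bonds break. C5-C9 rises to a double bond, O8-C7 rises to a double bond, and C7-O2 drops to a single bond. Both members give formic acid; the alkene partner is methyl acrylate from the 1-(methoxycarbonyl)ethyl member and the alkene bearing the propyl group on C9 from the 2-pentyl member.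

One set of geometries, from B3LYP-D3(BJ)/def2-SVP, serves both levels; the two barriers have one kind of zero: the reactant at its lowest located minimum; electronic energy and the gas phase hold for every barrier here; two barriers that lie 1.0 kcal/mol or less apart count as too close to call. The barriers at M06-2X/def2-TZVP are 56.6 kcal/mol for the 1-(methoxycarbonyl)ethyl member and 52.5 kcal/mol for the 2-pentyl member; the gap is 4.1 kcal/mol, and the lower barrier is the 2-pentyl member's. For the 1-(methoxycarbonyl)ethyl member the barrier at ωB97M-V/def2-TZVP is 54.1 kcal/mol, for the 2-pentyl member it is 50.2 kcal/mol, a gap of 3.9 kcal/mol with the 2-pentyl member as the lower. The 1-(methoxycarbonyl)ethyl member's barrier moves by -2.5 kcal/mol from M06-2X/def2-TZVP to ωB97M-V/def2-TZVP, the 2-pentyl member's by -2.3 kcal/mol; the gap between the two, counted as the 2-pentyl member's barrier less the 1-(methoxycarbonyl)ethyl member's, changes from -4.1 kcal/mol to -3.9 kcal/mol, by 0.2 kcal/mol. With 154 pairs of 164 reactions of this class counted, a single barrier moves by a median of 2.5 kcal/mol, the gap of a pair by a median of 0.3 kcal/mol, signs left aside; eight of ten gaps keep within 0.8 kcal/mol; the order that is called at M06-2X/def2-TZVP, in 100 pairs, stands at ωB97M-V/def2-TZVP in 98, is turned round in none and is too close to call in 2; this pair is among those counted. Where a further pair of the class comes in, take the gap at M06-2X/def2-TZVP as the estimate of the gap at ωB97M-V/def2-TZVP, usually to within 0.8 kcal/mol; a single barrier is another matter: its median move, 2.5 kcal/mol, is at least twice the gap's, 0.3 kcal/mol; how true either level is lies outside these numbers. For this pair the gap's move is 0.2 kcal/mol: within the 0.8 kcal/mol of eight in ten; the pair's order holds: the 2-pentyl member has the lower barrier at M06-2X/def2-TZVP and at ωB97M-V/def2-TZVP.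

How often such an estimate holds was counted on some computed cases of the class; for further cases it may hold less often.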